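Start with what the drawing can settle: `C[C:3](=[CH2:8])/[C:7](Cl)=[CH:1]\[CH3:5]>>C/[C:3]([CH3:8])=[C:7](\Cl)[CH:1]=[CH2:5]`. C5 is a methyl carbon on C1 and carries H5. C8 is a methylene end on C3, which also bears a methyl group. C7, between C1 and C3, bears the chlorine. What has to change? H5-C5 breaks and H5-C8 forms. C5-C1 rises to a double bond, C7-C3 rises to a double bond, C1-C7 drops to a single bond and C3-C8 drops to a single bond.

The step drawn here, read from left to right, is a [1,5]-sigmatropic hydrogen shift.

What would one expect from these structures alone? The forecaster reasoned that a carbon-hydrogen bond would be partly broken at the saddle point and that the new one would be only partly made. The forecaster argued that the methyl on C3 and the chlorine on C7 would ease the approach of C5 to C8. It concluded that the barrier would sit a little below that of the bare diene. For the overall energy, the forecaster reasoned that the product gained a tetrasubstituted alkene. It expected that alkene to count slightly in the product's favour, with conjugation kept on both sides, so the step should run slightly downhill.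

What has to be fixed first is the yardstick: unless something else is named, barriers are counted from the reactant at its lowest located minimum and given in electronic energy, in the gas phase, at ωB97M-V/def2-TZVP//B3LYP-D3(BJ)/def2-SVP. The calculation finds a barrier of 38.5 kcal/mol at ωB97M-V/def2-TZVP//B3LYP-D3(BJ)/def2-SVP in the gas phase, in electronic energy, above the reactant at its lowest located minimum. The blind forecast of 34.0 kcal/mol for the barrier in electronic energy above the reactant at its lowest located minimum at ωB97M-V/def2-TZVP//B3LYP-D3(BJ)/def2-SVP in the gas phase came out 4.5 kcal/mol too low.

Does the kind of energy change the answer? Zero-point energy brings a barrier of 35.8 kcal/mol at ωB97M-V/def2-TZVP//B3LYP-D3(BJ)/def2-SVP in the gas phase, in electronic energy with zero-point energy, above the reactant at its lowest located minimum. Enthalpy brings a barrier of 35.1 kcal/mol at ωB97M-V/def2-TZVP//B3LYP-D3(BJ)/def2-SVP in the gas phase, in enthalpy, above the reactant at its lowest located minimum. Free energy brings a barrier of 36.8 kcal/mol at ωB97M-V/def2-TZVP//B3LYP-D3(BJ)/def2-SVP in the gas phase, in free energy (harmonic, 1 atm), above the reactant at its lowest located minimum. How much rests on the low modes? Their treatment after Grimme yields a barrier of 36.5 kcal/mol at ωB97M-V/def2-TZVP//B3LYP-D3(BJ)/def2-SVP in the gas phase, in free energy (low modes after Grimme, 1 atm), above the reactant at its lowest located minimum. The standard state of a free energy names the pressure or concentration at which each species is taken to stand. Which state applies? The molar state yields a barrier of 36.8 kcal/mol at ωB97M-V/def2-TZVP//B3LYP-D3(BJ)/def2-SVP in the gas phase, in free energy (harmonic, 1 M), above the reactant at its lowest located minimum, and with Grimme's low modes it yields a barrier of 36.5 kcal/mol at ωB97M-V/def2-TZVP//B3LYP-D3(BJ)/def2-SVP in the gas phase, in free energy (low modes after Grimme, 1 M), above the reactant at its lowest located minimum.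

Where else could the count start? The path's own starting minimum supplies a barrier of 38.5 kcal/mol at ωB97M-V/def2-TZVP//B3LYP-D3(BJ)/def2-SVP in the gas phase, in electronic energy, above the minimum at the reactant end of the path.

And where does the step lead? The path ends with a reaction energy of 0.7 kcal/mol at ωB97M-V/def2-TZVP//B3LYP-D3(BJ)/def2-SVP in the gas phase, in electronic energy, between the minima at the two ends of the path. The geometry level reports a reaction energy of 0.4 kcal/mol at B3LYP-D3(BJ)/def2-SVP in the gas phase, in electronic energy, between the minima at the two ends of the path. The other count brings a reaction energy of -1.0 kcal/mol at ωB97M-V/def2-TZVP//B3LYP-D3(BJ)/def2-SVP in the gas phase, in electronic energy, between the reactant and the product, each at its lowest located minimum. On the energy of the whole step, the blind forecast of -3.0 kcal/mol for the reaction energy in electronic energy between the reactant and the product, each at its lowest located minimum at ωB97M-V/def2-TZVP//B3LYP-D3(BJ)/def2-SVP in the gas phase came out 2.0 kcal/mol too low, which counts as a hit.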